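The step drawn as `CC[c:2]1[n:5][n:9][cH:3][n:8][n:1]1.C[C:10]#[CH:4]>>CC[C@:2]12[N:5]=[N:9][C@H:3]([N:8]=[N:1]1)[C:10](C)=[CH:4]2` starts from a six-membered ring of four nitrogens and two carbons, and from an alkyne with three carbons. In the ring, C2 bears the ethyl group and C3 bears a hydrogen. C2 stands between N1 and N5, and C3 stands between N8 and N9. In the alkyne, C10 bears the methyl group and C4 bears a hydrogen. The labels in the product pair the ethyl-bearing ring carbon with the hydrogen-bearing alkyne carbon: C2-C4 forms, and C3-C10 forms. Two bonds thus form, and each of the two ring carbons keeps its own substituent.

As drawn, from left to right, this step is a Diels-Alder reaction of an azine with an alkyne.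

The ring bonds C2-N1, C2-N5, N8-C3 and N9-C3 drop to single bonds, while N1-N8 and N5-N9 rise to double bonds. C4-C10, a triple bond in the alkyne, stands as a double bond in the product. The saddle point of this change and the minima on both sides were optimised at B3LYP-D3(BJ)/def2-SVP, and each other level named here is a single point on those geometries. How high is the barrier at each level, and how far does the number differ from level to level? What happens to the reaction energy across the same levels?

In what follows, energies are given in electronic energy at B3LYP-D3(BJ)/def2-SVP in the gas phase and a barrier is counted from the separated molecules, unless something else is named. The optimisation level itself yields a 13.6 kcal/mol barrier at B3LYP-D3(BJ)/def2-SVP in the gas phase, in electronic energy, above the separated molecules. The same functional with another basis set yields a 16.6 kcal/mol barrier at B3LYP-D3(BJ)/def2-TZVP//B3LYP-D3(BJ)/def2-SVP in the gas phase, in electronic energy, above the separated molecules. A second functional on that basis set yields a 17.5 kcal/mol barrier at ωB97M-V/def2-TZVP//B3LYP-D3(BJ)/def2-SVP in the gas phase, in electronic energy, above the separated molecules. A third functional, with a third basis set, yields an 18.3 kcal/mol barrier at ωB97X-D/6-311+G(d,p)//B3LYP-D3(BJ)/def2-SVP in the gas phase, in electronic energy, above the separated molecules.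

Now the reaction energies. For the two sides of the step, the series opens with a -39.4 kcal/mol reaction energy at B3LYP-D3(BJ)/def2-SVP in the gas phase, in electronic energy, between the separate, relaxed molecules of the two sides. Next in the same order comes a -34.0 kcal/mol reaction energy at B3LYP-D3(BJ)/def2-TZVP//B3LYP-D3(BJ)/def2-SVP in the gas phase, in electronic energy, between the separate, relaxed molecules of the two sides. The second functional gives a -38.8 kcal/mol reaction energy at ωB97M-V/def2-TZVP//B3LYP-D3(BJ)/def2-SVP in the gas phase, in electronic energy, between the separate, relaxed molecules of the two sides. The series closes with a -38.9 kcal/mol reaction energy at ωB97X-D/6-311+G(d,p)//B3LYP-D3(BJ)/def2-SVP in the gas phase, in electronic energy, between the separate, relaxed molecules of the two sides.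

What remains is the shift of the barrier from the geometry's own level to each single point. For the change of basis set alone, going from B3LYP-D3(BJ)/def2-SVP to B3LYP-D3(BJ)/def2-TZVP//B3LYP-D3(BJ)/def2-SVP, in electronic energy in the gas phase, raises the barrier, counted from the separated molecules, by 3.0 kcal/mol. For the second functional, going from B3LYP-D3(BJ)/def2-SVP to ωB97M-V/def2-TZVP//B3LYP-D3(BJ)/def2-SVP, in electronic energy in the gas phase, raises the barrier, counted from the separated molecules, by 3.9 kcal/mol. For the third functional with its basis set, going from B3LYP-D3(BJ)/def2-SVP to ωB97X-D/6-311+G(d,p)//B3LYP-D3(BJ)/def2-SVP, in electronic energy in the gas phase, raises the barrier, counted from the separated molecules, by 4.7 kcal/mol.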